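`O=[C:5]1[CH:3]=[C:1](c2ccccc2)[C@H:8]1c1cccnc1`

No bond has to be made between separate atoms, C5-C8 has to be broken, and C5-C3, C1-C8 and C3-C1 have to change in order: `O=[C:5]1[CH:3]=[C:1](c2ccccc2)[C@H:8]1c1cccnc1>>O=[C:5]=[CH:3]/[C:1](c1ccccc1)=[CH:8]\c1cccnc1`. As drawn, from left to right, this step is an electrocyclic ring opening of a cyclobutenone to a vinylketene. The reactant is built on a four-membered ring of carbon atoms, with C5, C3, C1 and C8 in that order around it and C8 bonded back to C5. C5 is the carbonyl carbon, bonded to its ring neighbours C3 and C8 and double-bonded to the oxygen atom. C3 carries one hydrogen and is double-bonded to C1. C1 carries the phenyl ring. C8 is the saturated ring atom: it carries one hydrogen and a pyridyl ring, attached through a ring carbon two bonds away from the ring nitrogen, and it is the one stereocentre drawn in the reactant. The phenyl ring and the pyridyl ring have no bond among those that change. C5-C8 breaks, so the four-membered ring opens to a chain. C5-C3 rises to a double bond, and C5 now bears two double bonds, one to oxygen and one to C3: this is the ketene unit of the product. C3-C1 drops to a single bond. C1-C8 rises to a double bond, which has the phenyl ring on C1 and the hydrogen and the pyridyl ring on C8. The drawing of the product fixes the geometry about C1-C8, and C8 is now an alkene carbon. Counted from the minimum at the reactant end of the path: electronic energies, gas phase, geometries from B3LYP-D3(BJ)/def2-SVP throughout. The barrier of this step: 24.7 kcal/mol at B3LYP/def2-SVP; 24.5 kcal/mol at B3LYP-D3(BJ)/def2-SVP; the move, -0.2 kcal/mol. Of its class 95 steps are computed alike: for them that move has a median of -0.6 kcal/mol, and eight of ten lie between -1.0 kcal/mol and -0.3 kcal/mol: this step lies over the upper end of that span. What to allow for on a next step of this class computed alike: 0.4 kcal/mol around the barrier at B3LYP/def2-SVP with the class's median added, as in eight of ten or more of these steps. This step's own sum, 24.1 kcal/mol, misses its barrier at B3LYP-D3(BJ)/def2-SVP by 0.4 kcal/mol: within the allowance; that allowance is the span's longer side: a step can lie beyond the nearer end of the span and within the allowance; without the median added the miss is 0.2 kcal/mol; this step is one of the 95 steps counted.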